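Which bonds have to be made and broken between the labelled atoms of this step? Read them off the reaction as drawn: `C[Si:3](C)(C)[C@@H:1]1[CH:8]=[CH:9][C:7](C2CC2)=[CH:5]1>>C[Si:3](C)(C)[C@H:8]1[CH:1]=[CH:5][C:7](C2CC2)=[CH:9]1`. The step drawn here, read from left to right, is a [1,5]-sigmatropic shift of a silyl group around a cyclopentadiene ring.

What must you make, and what must you break? Si3-C8 forms, and Si3-C1 breaks. Now look at the reactant, `C[Si:3](C)(C)[C@@H:1]1[CH:8]=[CH:9][C:7](C2CC2)=[CH:5]1`. You have a five-membered carbon ring, and C1 is its one saturated carbon. C1 bears Si3, one hydrogen and its two ring neighbours, C8 and C5. Si3 carries three methyl groups. What about the rest of the ring? It holds two double bonds, C8-C9 and C7-C5, joined through the single bond C9-C7. C7 carries a cyclopropyl group, and C5, C8 and C9 each bear one hydrogen.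

Where does the silicon land? It lands on C8, a direct ring neighbour of C1. And what happens to the double bonds of the ring? C1-C5 rises to a double bond, and so does C9-C7. C8-C9 drops to a single bond, and so does C7-C5. The three methyl groups and the cyclopropyl group stay as drawn.

That brings you to the product, `C[Si:3](C)(C)[C@H:8]1[CH:1]=[CH:5][C:7](C2CC2)=[CH:9]1`. C8 is now the saturated ring carbon, bearing Si3 and one hydrogen, and the new double bonds are C1-C5 and C9-C7. Compare the two plain structures: they differ in the configuration at the silicon-bearing carbon, and the product is the mirror image of the reactant.

Both barriers are electronic energies in the gas phase, counted from the reactant at its lowest located minimum, on geometries from B3LYP-D3(BJ)/def2-SVP. The barrier of this step: 12.8 kcal/mol at M06-2X/def2-TZVP; 14.1 kcal/mol at ωB97M-V/def2-TZVP; the move, +1.3 kcal/mol. Eight of ten of the 212 steps of its class computed alike show a move between +0.7 kcal/mol and +1.1 kcal/mol, with a median of +1.0 kcal/mol: this step lies over the upper end of that span. What to allow for on a next step of this class computed alike: 0.3 kcal/mol around the barrier at M06-2X/def2-TZVP with the class's median added, as in eight of ten or more of these steps. For this step too the sum came within the allowance: 13.8 kcal/mol, 0.3 kcal/mol from its barrier at ωB97M-V/def2-TZVP.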